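I start with what is drawn: `CCC/[CH:7]=[CH:6]\[CH2:5][B:8](C)C>>CCC[C@H:7]([CH:6]=[CH2:5])[B:8](C)C`. On the left, B8 sits on C5, a methylene carbon. B8 also carries two methyl groups. C5 is joined to C6, and C6 is doubly bonded to C7. C7 bears the propyl chain and one hydrogen. On the right, B8 sits on C7, next to the propyl chain, and C5 is the methylene end of a terminal alkene. So I can write down the changes. B8-C7 forms. B8-C5 breaks. C6-C7 drops to a single bond. C5-C6 rises to a double bond. As drawn, from left to right, this step is a 1,3-borotropic shift of an allylboron compound.

Next I set down what one would expect from these structures alone. The forecaster pictured the empty orbital on boron reaching across to C7. It expected one cyclic arrangement, with boron bridging C5 and C7 at once. The forecaster reasoned that no intermediate would form. The path should then run in one stage. The forecaster expected the two boron-carbon distances to change together, with neither leading. The forecaster reasoned that boron on a secondary carbon and a terminal alkene would each cost energy. The transition state should then be late. The two methyl groups should make boron a weaker Lewis acid. That should raise the barrier. The forecaster guessed a figure for the barrier from that.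

Now I follow B8 along the path. The level is B3LYP-D3(BJ)/def2-SVP in the gas phase and the energies are given in electronic energy, unless something else is named; a barrier is counted from the minimum at the reactant end of the path. The bond orders are of Wiberg's kind, in the IAO basis. I keep my eye on B8-C7 and B8-C5: 24% into the stretch of the path in which the bonds change, the electronic energy at B3LYP-D3(BJ)/def2-SVP in the gas phase stands at 10.0 kcal/mol above the minimum at the reactant end of the path; B8-C7 is 2.43 Å long (bond order 0.21), B8-C5 is 1.61 Å long (0.89).

Where does the transition state lie? The transition state lies at 58% of the stretch of the path in which the bonds change. The blind forecast that the transition state would be late does not hold: the two forming and breaking bonds have made 52% of their change in bond order at the transition state, on average: by that measure (under 40% early, over 60% late) it is central; where it lies on the way, in per cent of the stretch, is another measure.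

How high is the barrier? The calculation gives a barrier in electronic energy above the minimum at the reactant end of the path at ωB97M-V/def2-TZVP//B3LYP-D3(BJ)/def2-SVP in the gas phase that comes to 14.5 kcal/mol. Beside it stands a barrier in electronic energy above the minimum at the reactant end of the path at B3LYP-D3(BJ)/def2-SVP in the gas phase that comes to 17.1 kcal/mol. The blind forecast of 16.0 kcal/mol for the barrier in electronic energy above the minimum at the reactant end of the path at B3LYP-D3(BJ)/def2-SVP in the gas phase was 1.1 kcal/mol too low, which counts as a hit.

Do B8-C7 and B8-C5 change together? B8-C7 is half changed at 52% of the stretch of the path in which the bonds change, and B8-C5 is half changed at 62% of that stretch. On the sequence, the blind forecast that the two bonds would change together along the path has the numbers leaning against it: they put B8-C7 ahead of B8-C5, though not by enough on every measure for a firm call. Turning to the shape of the path, the forecast that the path would run in one stage holds: the path runs in one stage.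

I return to B8-C7 and B8-C5 once more: 98% into the stretch of the path in which the bonds change, the electronic energy at B3LYP-D3(BJ)/def2-SVP in the gas phase stands at 8.4 kcal/mol above the minimum at the reactant end of the path; B8-C7 is 1.60 Å long (bond order 0.91), B8-C5 is 2.56 Å long (0.15). At 98% of that stretch the path is not yet at its end: the energy there lies 3.9 kcal/mol above the minimum at the product end of the path. The step carries a reaction energy of 4.5 kcal/mol in electronic energy between the minima at the two ends of the path at B3LYP-D3(BJ)/def2-SVP in the gas phase.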